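Two molecules stand at the start, `Clc1ccc([N:7]=[N+:2]=[N-:3])cc1` and `CS(=O)(=O)[C:9](C)=[CH2:1]`. In the azide the chain of nitrogens runs N7, N2, N3: N7 carries the chlorophenyl ring, and N3, at the other end of the chain, carries no substituent. In the alkene, C9 carries a methyl group and the methylsulfonyl group, while C1 is a methylene end.

The two ends of the chain can meet the two alkene carbons in two ways, and each way closes a ring of five atoms. On the substituted carbon at substituted nitrogen path, `Clc1ccc([N:7]=[N+:2]=[N-:3])cc1.CS(=O)(=O)[C:9](C)=[CH2:1]>>CS(=O)(=O)[C@:9]1(C)[N:7](c2ccc(Cl)cc2)[N:2]=[N:3][CH2:1]1`, N7-C9 forms and N3-C1 forms. On the substituted carbon at terminal nitrogen path, `Clc1ccc([N:7]=[N+:2]=[N-:3])cc1.CS(=O)(=O)[C:9](C)=[CH2:1]>>CS(=O)(=O)[C@:9]1(C)[N:3]=[N:2][N:7](c2ccc(Cl)cc2)[CH2:1]1`, the pairing is crossed: N7-C1 forms and N3-C9 forms. On either path, N7-N2 drops to a single bond and C9-C1 drops to a single bond. Read round the ring, one product runs N7, N2, N3, C1, C9 and the other runs N7, N2, N3, C9, C1. The aryl-bearing N7 thus sits beside the methyl- and sulfonyl-bearing C9 in one product and beside the methylene C1 in the other. How far have the new bonds come at each transition state, and how high is each barrier from the shared start?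

Take the pairing that joins C9 to N7. At its saddle point, N3-C1 at the transition state of the substituted carbon at substituted nitrogen path, 1.99 Å, is shorter than N7-C9, 2.17 Å. A second measure comes beside the lengths: the bond orders are of Wiberg's kind, in the IAO basis, at B3LYP-D3(BJ)/def2-SVP. By that measure, the two forming bonds have made 38% of their change in bond order on average at the transition state of the substituted carbon at substituted nitrogen path.

Now the crossed pairing, which joins C9 to N3. Here N3-C9 at the transition state of the substituted carbon at terminal nitrogen path, 2.18 Å, is longer than N7-C1, 2.11 Å. Read by bond order, at the transition state of the substituted carbon at terminal nitrogen path, N7-C1 and N3-C9 are about equally far along. For the mean of the two, the two forming bonds have made 35% of their change in bond order on average at the transition state of the substituted carbon at terminal nitrogen path.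

How high do these two saddle points stand above the shared start? The level is ωB97M-V/def2-TZVP//B3LYP-D3(BJ)/def2-SVP in the gas phase, the energies are given in electronic energy and a barrier is counted from the separated molecules, unless something else is named. In the calculation, the barrier in electronic energy above the separated molecules at ωB97M-V/def2-TZVP//B3LYP-D3(BJ)/def2-SVP in the gas phase on the substituted carbon at substituted nitrogen path, 18.0 kcal/mol, and that on the substituted carbon at terminal nitrogen path, 17.4 kcal/mol, are about the same. Set as a gap, the barrier in electronic energy above the separated molecules at ωB97M-V/def2-TZVP//B3LYP-D3(BJ)/def2-SVP in the gas phase of the substituted carbon at terminal nitrogen path and that of the substituted carbon at substituted nitrogen path lie 0.6 kcal/mol apart, which counts as about the same. On the choice between the two, the substituted carbon at terminal nitrogen path and the substituted carbon at substituted nitrogen path lie too close to name a winner.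

What sets the two saddle points apart? Do the two new bonds keep pace with each other to the same degree on each path? The synchronicity at the transition state of the substituted carbon at substituted nitrogen path, 0.83, is smaller than that at the transition state of the substituted carbon at terminal nitrogen path, 0.95. And how much of the bond making is done at the saddle points? The mean share of their change in bond order that the two forming bonds have made at the transition state of the substituted carbon at substituted nitrogen path, 38%, and that at the transition state of the substituted carbon at terminal nitrogen path, 35%, are about the same. Where do the saddle points stand along their paths? The transition state is early in both paths.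

The two rings at the end of the paths are different molecules as well. Between them, the reaction energy in electronic energy between the separate, relaxed molecules of the two sides at ωB97M-V/def2-TZVP//B3LYP-D3(BJ)/def2-SVP in the gas phase on the substituted carbon at substituted nitrogen path, -30.2 kcal/mol, is higher than that on the substituted carbon at terminal nitrogen path, -32.5 kcal/mol.

One further pair of barriers remains. The barrier in electronic energy above the separated molecules at B3LYP-D3(BJ)/def2-SVP in the gas phase on the substituted carbon at substituted nitrogen path, 9.6 kcal/mol, and that on the substituted carbon at terminal nitrogen path, 10.6 kcal/mol, are about the same.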